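In `O=C(C(F)(F)F)[C:5]#[N+:7][S-:1].CC[C:4](C1CC1)=[O:2]>>CC[C@:4]1(C2CC2)[S:1][N:7]=[C:5](C(=O)C(F)(F)F)[O:2]1`, the bonds to be made are C5-O2 and S1-C4, and the multiple bonds that each give up one bond are C5-N7 and O2-C4. As drawn, from left to right, this step is a 1,3-dipolar cycloaddition of a nitrile sulfide to a carbonyl group.

What are the two partners? The nitrile sulfide holds the chain C5, N7, S1: C5 is triply bonded to N7, N7 carries the formal positive charge, and S1 is the terminal atom with the formal negative charge. On its other side C5 bears a trifluoroacetyl group, a carbonyl whose carbon holds the trifluoromethyl group. The other partner is a ketone. Its carbonyl carbon C4 is double-bonded to O2 and bears an ethyl group and a cyclopropyl ring.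

Which end goes to which atom? S1, the sulfur end, forms its new bond to the carbonyl carbon C4, and O2 forms its new bond to C5, the carbon end of the nitrile sulfide. And the multiple bonds? O2-C4 drops to a single bond, and C5-N7 is a double bond in the product.

What is new in the product? You now have a five-membered ring of C4, S1, N7, C5 and O2, and the formal charges are gone. C4 bears the ethyl group, the cyclopropyl ring, S1 and O2, and it is a stereocentre, drawn with one configuration. C5 bears the trifluoroacetyl group and O2.

Both barriers are electronic energies in the gas phase, counted from the separated molecules, on geometries from B3LYP-D3(BJ)/def2-SVP. The barrier of this step: 2.6 kcal/mol at B3LYP-D3(BJ)/def2-SVP; 7.5 kcal/mol at B3LYP-D3(BJ)/def2-TZVP; the move, +4.9 kcal/mol. That move has a median of +3.3 kcal/mol in its class (42 steps computed alike) and runs from +2.3 kcal/mol to +4.1 kcal/mol in eight of ten: this step lies over the upper end of that span. For a next step of this class computed alike: add the class's median to the barrier at B3LYP-D3(BJ)/def2-SVP and allow for 1.0 kcal/mol: in eight of ten or more of these steps the sum lay that near the barrier at B3LYP-D3(BJ)/def2-TZVP. This step's own sum, 5.9 kcal/mol, misses its barrier at B3LYP-D3(BJ)/def2-TZVP by 1.6 kcal/mol: more than the allowance; with nothing added the two barriers lie 4.9 kcal/mol apart; this step is itself among the 42 steps counted.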